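What can I read off these two molecules, and what does the calculation give for the step that joins them?

Start with the groups at the reacting atoms. In `FC(F)(F)[N:1]=[CH2:9]`, a trifluoromethyl group sits on N1, and C9, at the other end of the double bond, is a methylene end. In `[CH:3]#[N+:8][S-:5]`, C3 bears one hydrogen and is triply bonded to N8, which carries the formal positive charge; S5, bonded to N8 on its other side, carries the formal negative charge. The step as drawn is `[CH:3]#[N+:8][S-:5].FC(F)(F)[N:1]=[CH2:9]>>FC(F)(F)[N:1]1[S:5][N:8]=[CH:3][CH2:9]1`.

As drawn, from left to right, this step is a 1,3-dipolar cycloaddition of a nitrile sulfide to an imine. This way round is one of two ways in which these two partners could add; calculation alone does not settle which way such partners take in an experiment.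

The product `FC(F)(F)[N:1]1[S:5][N:8]=[CH:3][CH2:9]1` is a five-membered ring of N1, S5, N8, C3 and C9, and it carries no formal charges. Two bonds form, C3-C9 and S5-N1. C9-N1 drops to a single bond. C3-N8, triple in the reactant, is double in the product.

One set of geometries, optimised at B3LYP-D3(BJ)/def2-SVP, serves both levels; by reaction energy is meant the difference between the separate, relaxed molecules of the two sides; the energies are electronic, in the gas phase. For this step the calculation gives a reaction energy of -37.9 kcal/mol at M06-2X/def2-TZVP and of -42.0 kcal/mol at ωB97M-V/def2-TZVP; the shift is -4.1 kcal/mol. Over 69 counted steps of this class, shifts run from -5.3 kcal/mol to -3.7 kcal/mol in eight cases of ten, with a median of -4.5 kcal/mol; this step, not one of those counted, lies inside that span. For a further step in this class, take 4.5 kcal/mol off its reaction energy at M06-2X/def2-TZVP to estimate the one at ωB97M-V/def2-TZVP; the margin is 0.8 kcal/mol, as far as that span reaches from the median; that margin is on the change of level alone. For this step the rule yields -37.9 kcal/mol less 4.5 kcal/mol, that is -42.4 kcal/mol, against -42.0 kcal/mol at ωB97M-V/def2-TZVP, a gap of 0.4 kcal/mol, inside the margin.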